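Take the ring of five atoms in which the bonds change, and read it off the drawing: `C/[CH:3]=[N+:9](/C)[O-:4].CCOC(=O)C[C:5]#[CH:6]>>CCOC(=O)C[C:5]1=[CH:6][O:4][N:9](C)[C@H:3]1C`. As drawn, from left to right, this step is a 1,3-dipolar cycloaddition of a nitrone to an alkyne.

Now walk around that ring with me. In the left-hand molecule, C3 is double-bonded to N9, N9 carries the formal positive charge, and O4 carries the formal negative charge. In the other molecule, C5 and C6 share a triple bond, and C5 bears a methylene group that leads to the ester group. What has to change? C3-C5 forms, O4-C6 forms, and the ring closes. C3-N9 drops to a single bond, and C5-C6 drops to a double bond.

So how high is the barrier of this step? From which point do you count it? And what happens to the number when you change the method or the surroundings?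

Let us fix our convention: the level is ωB97M-V/def2-TZVP//B3LYP-D3(BJ)/def2-SVP in the gas phase, the energies are given in electronic energy and a barrier is counted from the separated molecules, unless something else is named. Counted this way, the saddle point stands at a 13.4 kcal/mol barrier at ωB97M-V/def2-TZVP//B3LYP-D3(BJ)/def2-SVP in the gas phase, in electronic energy, above the separated molecules.

Is that the only starting point? You can also begin at the complex of the two molecules. From there, the calculation gives a 20.9 kcal/mol barrier at ωB97M-V/def2-TZVP//B3LYP-D3(BJ)/def2-SVP in the gas phase, in electronic energy, above the complex of the two partners.

How far apart do the two zeros lie at the level of the geometries? Counted from the complex of the two partners the barrier in electronic energy at B3LYP-D3(BJ)/def2-SVP in the gas phase is 9.7 kcal/mol higher than counted from the separated molecules. The depth of the complex is no sharp number here: in a double-zeta basis close partners borrow each other's basis functions, and that lowers both the complex and the transition state by a few kcal/mol against the separated molecules.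

Now keep the structures as they are and change only the method. The barrier in electronic energy above the separated molecules in the gas phase, always with the saddle point and the minima on both sides as optimised at B3LYP-D3(BJ)/def2-SVP, comes to 7.7 kcal/mol at B3LYP-D3(BJ)/def2-SVP, 13.1 kcal/mol at M06-2X/6-311+G(d,p), 15.8 kcal/mol at ωB97X-D/def2-TZVP and 13.4 kcal/mol at ωB97M-V/def2-TZVP. What does each of two of these methods shift? From B3LYP-D3(BJ)/def2-SVP to M06-2X/6-311+G(d,p)//B3LYP-D3(BJ)/def2-SVP the barrier, counted from the separated molecules, rises by 5.4 kcal/mol; both barriers are in electronic energy in the gas phase. In the same way, from B3LYP-D3(BJ)/def2-SVP to ωB97X-D/def2-TZVP//B3LYP-D3(BJ)/def2-SVP the barrier, counted from the separated molecules, rises by 8.1 kcal/mol; both barriers are in electronic energy in the gas phase.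

And what does a surrounding continuum do to the count? Going from the gas phase to a conductor-like polarizable continuum model of toluene at B3LYP-D3(BJ)/def2-SVP, in electronic energy, raises the barrier, counted from the separated molecules, by 3.2 kcal/mol. Next, going from the gas phase to the SMD (solvation model based on density) continuum model of toluene at B3LYP-D3(BJ)/def2-SVP, in electronic energy, raises the barrier, counted from the separated molecules, by 3.4 kcal/mol. Turn to the second solvent, and going from the gas phase to a conductor-like polarizable continuum model of acetonitrile at B3LYP-D3(BJ)/def2-SVP, in electronic energy, raises the barrier, counted from the separated molecules, by 5.9 kcal/mol. Finally, going from the gas phase to the SMD (solvation model based on density) continuum model of acetonitrile at B3LYP-D3(BJ)/def2-SVP, in electronic energy, raises the barrier, counted from the separated molecules, by 5.6 kcal/mol.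

Where does the step lead? The step shows a -40.4 kcal/mol reaction energy at B3LYP-D3(BJ)/def2-SVP in the gas phase, in electronic energy, between the minima at the two ends of the path. It has a -42.5 kcal/mol reaction energy at ωB97M-V/def2-TZVP//B3LYP-D3(BJ)/def2-SVP in the gas phase, in electronic energy, between the minima at the two ends of the path.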